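`N#C[C:4]#[N+:2][O-:8].O=C1C=C(Cl)C(=O)[CH:3]=[CH:9]1`

Look at the ring of atoms in which the bonds change: at the transition state it has five members, C4, N2 and O8 from one molecule and C3 and C9 from the other, and the reaction as drawn is `N#C[C:4]#[N+:2][O-:8].O=C1C=C(Cl)C(=O)[CH:3]=[CH:9]1>>N#C[C:4]1=[N:2][O:8][C@H:9]2C(=O)C=C(Cl)C(=O)[C@@H:3]12`.

What do you have on the left? One molecule is `N#C[C:4]#[N+:2][O-:8]`, a short chain with a cyano group on C4, a triple bond from C4 to N2, and O8 at the end. N2 carries a formal plus charge and O8 a formal minus charge. The other molecule is `O=C1C=CC(=O)C(Cl)=C1`, a six-membered ring with two carbonyl groups, one chlorine on a ring carbon and two ring double bonds.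

Which of those double bonds takes part? Read the product, `N#C[C:4]1=[N:2][O:8][C@H:9]2C(=O)C=C(Cl)C(=O)[C@@H:3]12`. The double bond at the chlorine-bearing carbon is still there, and so are both carbonyl groups. The bond that changes lies between C3 and C9, two ring carbons that each carry one hydrogen: C3-C9 drops to a single bond. C3 stands next to the carbonyl carbon that is bonded to the chlorine-bearing carbon, and C9 stands next to the other carbonyl carbon.

Which end of the chain goes where? As drawn, C4 is bonded to C3 in the product, and O8 is bonded to C9. So two bonds form, C4-C3 and O8-C9, while C4-N2 drops to a double bond and the cyano group stays on C4. The formal charges on N2 and O8 are gone from the product. What you get is a new five-membered ring, made of C4, N2, O8, C9 and C3, which shares the C3-C9 edge with the six-membered ring. Both C3 and C9 are drawn as stereocentres.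

How high is the pass that leads to this product?

No structure was relaxed in a solvent: each number there rests on single points at the gas-phase geometries and is set against the gas phase; energies are electronic, at B3LYP-D3(BJ)/def2-SVP, the barrier counted from the complex of the two partners; 0.5 kcal/mol or less counts as about the same.

For this ring closure the calculation finds a barrier of 15.4 kcal/mol in the gas phase.

In the product, O8 is bonded to N2 and to C9.

In acetonitrile the conductor-like model lowers the barrier by 0.5 kcal/mol and SMD lowers it by 0.5 kcal/mol: both count as about the same as in the gas phase.

In toluene the conductor-like model lowers the barrier by 0.2 kcal/mol and SMD raises it by 0.4 kcal/mol: both count as about the same as in the gas phase.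

Between the two solvents in the conductor-like model the barrier differs by 0.3 kcal/mol, which counts as about the same.

Charges are IAO charges.

The labelled atoms are C4, N2 and O8 of the chain that carries the cyano group, and C3 and C9 of the chlorinated ring; at them C4-C3 and O8-C9 form, C4-N2 drops to a double bond and C3-C9 drops to a single bond.

At the transition state the labelled atoms bear 0.15 e less charge, signs aside, than at the reactant end of the path.

Take 100 steps computed alike whose labelled atoms bear over 0.10 e less charge, signs aside, at the transition state: acetonitrile in the conductor-like model lowers the barrier in 30 of them, leaves it about the same in 35 and raises it in 35; this step is among the 35 with about the same barrier; in SMD acetonitrile leaves this step's barrier about the same.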